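`FC(F)(F)[c:9]1nc[cH:6][n:8][n:4]1.CC(=O)C(C)(C)[C:3]#[CH:1]`

We start with what sits where. On the six-membered ring the trifluoromethyl group stands on C9, and C9 is bonded to N4 on one side and to the third ring nitrogen on the other. N4 is bonded to N8, and N8 to C6, which carries a hydrogen; the remaining ring carbon, also with a hydrogen, links C6 to that third nitrogen. On the alkyne, C1 is the terminal carbon and carries a hydrogen, while C3 is bonded to a quaternary carbon that bears two methyl groups and an acetyl group. The trifluoromethyl group thus stands on one reacting carbon of the ring, and the quaternary carbon stands right next to C3. Written out, the step is `FC(F)(F)[c:9]1nc[cH:6][n:8][n:4]1.CC(=O)C(C)(C)[C:3]#[CH:1]>>CC(=O)C(C)(C)[c:3]1[c:9](C(F)(F)F)nc[cH:6][cH:1]1.[N:8]#[N:4]`.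

Reading the two sides, C9-C3 and C6-C1 are the new bonds, and C9-N4 and N8-C6 break. N4 and N8 leave as dinitrogen, still bonded to each other. The new six-membered ring holds C3, C1, C6, the remaining ring carbon, the third nitrogen and C9, so the trifluoromethyl group and the quaternary carbon end up on neighbouring ring atoms.

As drawn, from left to right, this step is a Diels-Alder reaction of a triazine or pyridazine with an alkyne in which dinitrogen leaves in the same kinetic step. From the saddle point the path followed at this level leads down to the aromatic ring and dinitrogen and passes the bicyclic adduct's geometry without stopping at a minimum.

Two things stay open on our board: where the transition state lies, and whether the bonds change together or one after the other. A word on how we read the numbers: unless the sentence names something else, read every energy as electronic energy at B3LYP-D3(BJ)/def2-SVP in the gas phase and every barrier as measured from the complex of the two partners. By bond order is meant the Wiberg bond order in the IAO basis, by charge the IAO charge.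

So, where does the transition state lie? The transition state is reached at 13% of the stretch of the path in which the bonds change. At that place we look at the two carbon pairs C9-C3 and C6-C1 and at the ring bonds C9-N4 and N8-C6: once 13% of the stretch of the path in which the bonds change lies behind, the electronic energy at B3LYP-D3(BJ)/def2-SVP in the gas phase has come to 27.5 kcal/mol above the complex of the two partners; C9-C3 measures 2.56 Å (bond order 0.23), C6-C1 measures 1.98 Å (0.44), C9-N4 measures 1.37 Å (1.29), N8-C6 measures 1.39 Å (1.22).

How high does the saddle point stand? The calculation gives a barrier of 27.5 kcal/mol in electronic energy above the complex of the two partners at B3LYP-D3(BJ)/def2-SVP in the gas phase. Right beside it we set a barrier of 31.5 kcal/mol in electronic energy above the complex of the two partners at ωB97M-V/def2-TZVP//B3LYP-D3(BJ)/def2-SVP in the gas phase.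

How far have the four bonds come at the saddle point? At the transition state the four forming and breaking bonds stand, on average, at 19% of their change in bond order; under 40% counts as early and over 60% as late, so it is early; the per cent of the stretch measures something else, the place on the way. And how do C6-C1 and C9-N4 compare there, or N8-C6 and C9-C3? At the transition state, C6-C1 is further along than C9-N4, and at the transition state, N8-C6 and C9-C3 are about equally far along.

Now the sequence: do the bonds change together or one after the other? Along the path C6-C1 changes before C9-N4, and along the path C9-C3 changes before N8-C6. Along the path C9-N4 and N8-C6 change together. At what place is each new bond half changed? C6-C1 is half changed at 21% of the stretch of the path in which the bonds change, and C9-C3 is half changed at 34% of that stretch. And the two bonds that break? C9-N4 is half changed at 70% of that stretch, and N8-C6 is half changed at 71% of that stretch. The path runs in two stages through a single transition state, with no minimum between them.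

We take the same four bonds again: once 98% of the stretch of the path in which the bonds change lies behind, the electronic energy at B3LYP-D3(BJ)/def2-SVP in the gas phase has come to 61.0 kcal/mol below the complex of the two partners; C9-C3 measures 1.43 Å (bond order 1.28), C6-C1 measures 1.40 Å (1.38), C9-N4 measures 2.26 Å (0.10), N8-C6 measures 2.32 Å (0.09).

At 98% of that stretch the path is not yet at its end: the energy there lies 31.6 kcal/mol above the minimum at the product end of the path. For the whole step we have a reaction energy that comes to -92.6 kcal/mol in electronic energy between the minima at the two ends of the path at B3LYP-D3(BJ)/def2-SVP in the gas phase.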